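The first thought on seeing `C1CC1/[CH:6]=[CH:7]/[CH:9]=[CH2:1].N#C[C:8]#[CH:3]>>N#C[C:8]1=[CH:3][C@@H:6](C2CC2)[CH:7]=[CH:9][CH2:1]1` is of a six-membered ring closing. As drawn, from left to right, this step is a Diels-Alder reaction with an alkyne as the dienophile. Partner A is `[CH2:1]=[CH:9]/[CH:7]=[CH:6]/C1CC1`, which bears C1, C6, C7 and C9, and partner B is `[CH:3]#[C:8]C#N`, which bears C3 and C8. C1 is the unsubstituted end of partner A, and C6 is the end that carries the cyclopropyl group. C8 carries the cyano group, and C3 carries a hydrogen. The two bonds that form are C1-C8 and C6-C3. In the drawn product C9-C7 rises to a double bond, C1-C9 drops to a single bond, C7-C6 drops to a single bond and C8-C3 drops from a triple to a double bond.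

The forecaster reasoned that the cyclopropyl group would act as a mild donor and would polarize partner A toward C1. It reasoned that the cyano group would pull electron density out of the alkyne and would place the largest orbital coefficient on C3. Ordinary electronic matching would then pair C1 with C3, whereas the path as drawn should join C1 to C8. The forecaster concluded that this path should be the less favoured one. The forecaster expected C1-C8 to be the shorter of the two forming bonds because it mistook the cyano-bearing C8 for the more electrophilic site, which in this alkyne is C3. It expected C6-C3 to be the longer one because, by the same mistake, it took C3 for the less electrophilic alkyne carbon. C6 should also be the more encumbered end of partner A. The forecaster expected a strongly exothermic step, and it reasoned that both forming bonds should stay long beside the final single bonds. The transition state should therefore lie early. The mismatch should add height to the barrier. A linear alkyne would have to bend, and the forecaster judged that the nitrile would offset part of that cost. The forecaster inferred one figure for the barrier from these effects.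

Unless the sentence names something else, read every energy as electronic energy at ωB97M-V/def2-TZVP on geometries from B3LYP-D3(BJ)/def2-SVP in the gas phase and every barrier as measured from the separated molecules. The step as drawn has a reaction energy that comes to -66.2 kcal/mol between the separate, relaxed molecules of the two sides, in electronic energy at ωB97M-V/def2-TZVP//B3LYP-D3(BJ)/def2-SVP in the gas phase. For the climb to the saddle point, the first figure is a 13.3 kcal/mol barrier above the separated molecules, in electronic energy at B3LYP-D3(BJ)/def2-SVP in the gas phase. Next comes an 18.4 kcal/mol barrier above the separated molecules, in electronic energy at ωB97M-V/def2-TZVP//B3LYP-D3(BJ)/def2-SVP in the gas phase. The blind forecast of 24.5 kcal/mol for the barrier in electronic energy above the separated molecules at ωB97M-V/def2-TZVP//B3LYP-D3(BJ)/def2-SVP in the gas phase came out 6.1 kcal/mol too high.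

What goes into that climb? The transition state asks for 15.8 kcal/mol of electronic energy to distort partner A into its transition-state shape at B3LYP-D3(BJ)/def2-SVP in the gas phase. Beside this stands 12.4 kcal/mol of electronic energy to distort partner B into its transition-state shape at B3LYP-D3(BJ)/def2-SVP in the gas phase. Against these costs stands an electronic interaction energy of -14.8 kcal/mol between the two distorted partners at the transition state at B3LYP-D3(BJ)/def2-SVP in the gas phase.

The geometry comes next. The optimised structure has a C1-C8 distance of 2.41 Å at the transition state. The forecast of 2.20 Å for C1-C8 came out 0.21 Å too short. At the other end of the forming ring, the structure has a C6-C3 distance of 2.17 Å. The forecast of 2.45 Å for C6-C3 came out 0.28 Å too long. The finished ring has a C1-C8 distance of 1.51 Å at the product end of the path and a C6-C3 distance of 1.50 Å.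

How far have the bonds come? Charges are IAO charges and bond orders are Wiberg bond orders in the IAO basis, at B3LYP-D3(BJ)/def2-SVP. The two forming bonds stand at a C1-C8 bond order of 0.23 at the transition state and a C6-C3 bond order of 0.35. Within partner A the calculation has a C9-C7 bond order of 1.34, a C1-C9 bond order of 1.60 and a C7-C6 bond order of 1.47. Between the alkyne carbons stands a C8-C3 bond order of 2.38. Between the partners, partner A has given up 0.16 e of charge at the transition state, and partner B has taken up 0.16 e of charge at the transition state. C1-C8 has covered 23% of the way to its product bond order at the transition state, and C6-C3 has covered 33% of the way to its product bond order. The two forming bonds have made 28% of their change in bond order on average. The blind forecast that the transition state would be early holds: the saddle point is early.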